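Let us start with what stands on the board, `C=[CH:1]C[C:9]#[C:2][NH2:8]`. C1 is a vinylic carbon: it carries H1, a double bond to a terminal methylene group, and a single bond to a methylene carbon. That same methylene carbon is bonded to C9, one end of the triple bond. C2 is the other end, and it bears the amino nitrogen N8.

Now the product, `C=[C:1]1C[CH:9]1[C-:2]=[NH2+:8]`. C1 is joined to C9, and the methylene carbon bridges them, so the product holds a three-membered ring, with the terminal methylene group still double-bonded to C1. The former H1 now stands on C9. In the drawing C2 bears a negative formal charge and N8 a positive one.

We read off the changes. C1-C9 forms and C9-H1 forms, while C1-H1 breaks. C2-C9 drops to a single bond, and N8-C2 rises to a double bond. At the saddle point C1, C9 and H1 make up a three-membered ring of reacting atoms, and N8-C2 lies outside it.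

How high is the climb for a hydrogen shift and a ring closure in the same step? And how does the number depend on the level that is asked? Before any energy goes on the board we fix our convention: barriers are counted from the minimum at the reactant end of the path; unless something else is named they are given in electronic energy, in the gas phase, at B3LYP-D3(BJ)/def2-SVP.

For the climb from `C=CCC#CN`, with the saddle point and the minima on both sides kept as optimised at B3LYP-D3(BJ)/def2-SVP, the barrier in electronic energy above the minimum at the reactant end of the path in the gas phase comes to 77.1 kcal/mol at B3LYP-D3(BJ)/def2-SVP, 77.5 kcal/mol at B3LYP/def2-SVP and 79.4 kcal/mol at ωB97M-V/def2-TZVP. Across the step to `C=C1CC1[C-]=[NH2+]` we write down a reaction energy of 25.7 kcal/mol in electronic energy between the minima at the two ends of the path at B3LYP-D3(BJ)/def2-SVP in the gas phase.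

We take the other two levels one at a time, beginning with the one whose name stands closest to the geometry's own. The step comes out with a reaction energy of 26.3 kcal/mol in electronic energy between the minima at the two ends of the path at B3LYP/def2-SVP//B3LYP-D3(BJ)/def2-SVP in the gas phase. For the climb, set against B3LYP-D3(BJ)/def2-SVP, B3LYP/def2-SVP//B3LYP-D3(BJ)/def2-SVP moves the barrier, counted from the minimum at the reactant end of the path, by 0.5 kcal/mol, which counts as about the same, both in electronic energy in the gas phase.

Then the remaining level, where we note a reaction energy of 24.8 kcal/mol in electronic energy between the minima at the two ends of the path at ωB97M-V/def2-TZVP//B3LYP-D3(BJ)/def2-SVP in the gas phase. As for the barrier, set against B3LYP-D3(BJ)/def2-SVP, ωB97M-V/def2-TZVP//B3LYP-D3(BJ)/def2-SVP raises the barrier, counted from the minimum at the reactant end of the path, by 2.3 kcal/mol, both in electronic energy in the gas phase.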